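Where along its path does the saddle point of this step lie, and does that place go with the reaction energy of the step?

Let us begin at the reactant end of the path, before any bond has started to change, with the whole reaction in front of us: `[BH3-:8][NH3+:4].FC[CH:3]=[O:6]>>[BH2:8][NH2:4].FC[CH2:3][OH:6]`. As drawn, from left to right, this step is a transfer of two hydrogens from an amine borane to a carbonyl group.

Take the left-hand partner, ammonia borane, `[BH3-:8][NH3+:4]`. B8 and N4 are joined to each other, B8 carries a formal minus charge and N4 a formal plus charge. Besides that link, each of these two atoms bears three hydrogens and nothing else. Of those six hydrogens, two take part: H4 on N4 and H8 on B8. The other four stay where they are.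

The second partner is fluoroacetaldehyde, `FC[CH:3]=[O:6]`. Its carbonyl group is made up of C3 and O6. C3 bears one hydrogen of its own and a fluoromethyl group, so the fluorine stands on the carbon next to C3 and on neither of the reacting atoms. O6 bears nothing beyond its link to C3.

Now follow the two hydrogens. H4 travels from nitrogen to oxygen: H4-N4 breaks, and H4-O6 forms. H8 travels from boron to carbon: B8-H8 breaks, and H8-C3 forms. So two bonds form and two break, and all four of them are bonds to hydrogen. In the same step, C3-O6 drops to a single bond.

Now look at the right-hand side. One product is the fluorinated alcohol `[OH:6][CH2:3]CF`. In it, C3 bears the former H8, its own original hydrogen, the fluoromethyl group and O6, and O6 holds the former H4 as a hydroxyl group. The other product is aminoborane, `[BH2:8][NH2:4]`. There N4 and B8 keep two hydrogens each, they stay joined by a line drawn single on both sides of the reaction, and the formal charges of the drawn reactant are gone.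

At B3LYP-D3(BJ)/def2-SVP in the gas phase: electronic energies, counted from the complex of the two partners; a bond's progress is the share made of its change in Wiberg bond order between the path's two ends. The barrier comes to 7.2 kcal/mol, the reaction energy to -18.9 kcal/mol. The saddle point in numbers: H4-O6 1.40 Å (bond order 0.26), H8-C3 1.43 Å (bond order 0.38), H4-N4 1.13 Å (bond order 0.63) and B8-H8 1.35 Å (bond order 0.55). On the mean the four forming and breaking bonds have come 35% of their way at the saddle point; the 97 steps of its class computed alike show a median of 38%, eight of ten between 35% and 41%: this step lies at the lower edge of that span. Up to a reaction energy of -15.3 kcal/mol, their median, these steps make up the more downhill half, with saddle points at a median of 38%; the other half at 39%: in this class the two halves do not part clearly; this step is of the more downhill half. Taken class by class, 87 classes computed alike: the classes' saddle points lie at a median of 27% in the third with the most downhill median reaction energies (-107.9 kcal/mol to -31.5 kcal/mol), 39% in the middle third, 51% in the third at the uphill end (-9.5 kcal/mol to +39.7 kcal/mol); this step's class, at -15.3 kcal/mol, belongs to the middle third; for related steps textbooks know this direction, the more downhill the earlier the saddle point, as the Hammond postulate.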